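Question: how high is the barrier for the addition of `C=CC=C` to `O=C1C=C(Cl)CCC1`, and how does the answer depend on the kind of energy and on the zero of the count?

In the labelled reaction `[CH2:6]=[CH:8][CH:5]=[CH2:9].O=C1CCC[C:7](Cl)=[CH:3]1>>O=C1CCC[C@:7]2(Cl)[CH2:9][CH:5]=[CH:8][CH2:6][C@H:3]12` the diene ends are the methylene carbons C6 and C9. The other partner offers the ring double bond C3-C7. C3 sits next to the carbonyl carbon and bears one hydrogen; C7 bears the chlorine and a ring methylene group. C6-C3 forms and C9-C7 forms, C8-C5 rises to a double bond, and C3-C7, C6-C8 and C5-C9 drop to single bonds. The reacting atoms make a ring of six at the endo transition state, and C7 ends up with four non-hydrogen neighbours in the product `O=C1CCC[C@]2(Cl)CC=CC[C@H]12`.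

The forecaster reasoned that the carbonyl group next to C3 would speed the addition relative to a bare alkene. It reasoned that the chlorine on C7 should push the barrier up somewhat, and that the diene would have to pay for reaching its reactive shape. The forecaster expected a strong release of energy from trading two pi bonds for two sigma bonds, and it thought that the quaternary carbon and the new ring fusion would reduce that release.

A convention comes before any energy: unless something else is named, an energy here is an electronic energy at ωB97M-V/def2-TZVP on geometries from B3LYP-D3(BJ)/def2-SVP in the gas phase, and a barrier is counted from the separated molecules. The saddle point then stands for a 24.5 kcal/mol barrier in electronic energy above the separated molecules at ωB97M-V/def2-TZVP//B3LYP-D3(BJ)/def2-SVP in the gas phase. On this number, the blind forecast of 19.0 kcal/mol for the barrier in electronic energy above the separated molecules at ωB97M-V/def2-TZVP//B3LYP-D3(BJ)/def2-SVP in the gas phase came out 5.5 kcal/mol too low. For the product side, the blind forecast of -38.0 kcal/mol for the reaction energy in electronic energy between the separate, relaxed molecules of the two sides at ωB97M-V/def2-TZVP//B3LYP-D3(BJ)/def2-SVP in the gas phase came out 6.2 kcal/mol too high.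

Now the kind of energy. With vibrations included, going from electronic energy to electronic energy with zero-point energy at B3LYP-D3(BJ)/def2-SVP in the gas phase raises the barrier, counted from the separated molecules, by 1.9 kcal/mol. Going from electronic energy to enthalpy at B3LYP-D3(BJ)/def2-SVP in the gas phase moves the barrier, counted from the separated molecules, by 0.9 kcal/mol, which counts as about the same. In the harmonic treatment, going from electronic energy to free energy (harmonic, 1 atm) at B3LYP-D3(BJ)/def2-SVP in the gas phase raises the barrier, counted from the separated molecules, by 15.0 kcal/mol. The treatment of low modes after Grimme places the entropy of each vibration between that of a harmonic oscillator and that of a free rotor, closer to the rotor the softer the vibration, while zero-point energy and enthalpy stay harmonic. With it, going from electronic energy to free energy (low modes after Grimme, 1 atm) at B3LYP-D3(BJ)/def2-SVP in the gas phase raises the barrier, counted from the separated molecules, by 15.3 kcal/mol. Changing the standard state as well leads to a 38.0 kcal/mol barrier in free energy (low modes after Grimme, 1 M) above the separated molecules at ωB97M-V/def2-TZVP//B3LYP-D3(BJ)/def2-SVP in the gas phase.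

Finally the starting point of the count. The two partners can form a complex, and from it the same saddle point means a 26.6 kcal/mol barrier in electronic energy above the complex of the two partners at ωB97M-V/def2-TZVP//B3LYP-D3(BJ)/def2-SVP in the gas phase. At the level of the geometries, counted from the complex of the two partners the barrier in electronic energy at B3LYP-D3(BJ)/def2-SVP in the gas phase is 3.6 kcal/mol higher than counted from the separated molecules. One caution: in a basis of this size each partner borrows the other's basis functions once the two are close, which lowers the complex and the transition state by a few kcal/mol against the separated molecules (basis-set superposition).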